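`CC(=O)N(C)[C:8]1=[C:3](C)[CH2:7]S[CH2:5]1>>CC(=O)N(C)[c:8]1[c:3](C)[cH:7]s[cH:5]1.[H][H]`

`COC(=O)O[C:8]1=[C:3](C)[CH2:7]S[CH2:5]1>>COC(=O)O[c:8]1[c:3](C)[cH:7]s[cH:5]1.[H][H]`

The two reactions drawn here belong to one class: read from left to right, each is a loss of dihydrogen from a five-membered ring (a 1,4-elimination across the ring).

The single change between the two structures lies in the group on C8: the acetyl(methyl)amino member carries an acetyl(methyl)amino group there, joined to the ring through nitrogen, and the methoxycarbonyloxy member carries a methoxycarbonyloxy group, joined to the ring through oxygen. Everything else in the two reactants is drawn alike. Each reactant is a dihydrothiophene, a five-membered ring of one sulfur atom and the four carbons C5, C8, C3 and C7, with a double bond between C3 and C8 and a methyl group on C3. The sulfur atom links the two methylene carbons, C5 and C7. In both reactions, the new bond H7-H5 forms, while H7-C7 and C5-H5 break. C3-C8 drops to a single bond, and C7-C3 and C8-C5 gain double-bond character. The changed group sits on C8, an atom with no hydrogen to give up, directly bonded to C5, which gives up H5, and two bonds from C7, which gives up H7. The products of each reaction are dihydrogen and a thiophene that keeps the methyl group on C3 and the member's own group on C8.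

Two barriers that lie 1.0 kcal/mol or less apart count as too close to call; the geometries come from B3LYP-D3(BJ)/def2-SVP for both kinds of energy, the harmonic frequencies from the same level; all barriers here come from one level, B3LYP-D3(BJ)/def2-SVP, in the gas phase; for either member a barrier is the height above the reactant at its lowest located minimum; for the free energies every molecule counts as an ideal gas at 1 atm and 298.15 K.

For the acetyl(methyl)amino member the barrier in electronic energy is 62.4 kcal/mol, for the methoxycarbonyloxy member it is 61.9 kcal/mol; the gap, 0.5 kcal/mol, is too close to call.

In free energy the barrier is 59.0 kcal/mol for the acetyl(methyl)amino member and 57.6 kcal/mol for the methoxycarbonyloxy member, a gap of 1.4 kcal/mol with the methoxycarbonyloxy member as the lower.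

The acetyl(methyl)amino member's barrier moves by -3.4 kcal/mol from electronic energy to free energy, the methoxycarbonyloxy member's by -4.3 kcal/mol: the gap (the methoxycarbonyloxy member's barrier less the acetyl(methyl)amino member's) goes from -0.5 kcal/mol to -1.4 kcal/mol and so moves by 0.9 kcal/mol.

Among 245 counted pairs that 213 reactions of the class form, 4.0 kcal/mol is the median size of a barrier's move and 0.3 kcal/mol that of a gap's; eight of ten gaps move by 0.6 kcal/mol or less; 72 of the pairs have a gap that is called in electronic energy: in free energy the order is kept in 52 of these, turned round in none and too close to call in 20; this pair is one of those counted.

Should a further pair of this class come up, the gap in electronic energy carries over to free energy as it is, within 0.6 kcal/mol in eight cases of ten; the barriers themselves move at least twice as far: 4.0 kcal/mol in the median against 0.3 kcal/mol; how true the harmonic treatment is lies outside these numbers.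

The gap of this pair moves by 0.9 kcal/mol, which lies beyond the 0.6 kcal/mol that covers eight cases of ten; too close to call in electronic energy, the pair's order is called in free energy: the methoxycarbonyloxy member has the lower barrier.

How often such an estimate holds was counted on some computed cases of the class; for further cases it may hold less often.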